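`[CH2:9]=[N+:2]=[N-:3].Fc1c(F)c(F)c([C:5]#[CH:6])c(F)c1F>>Fc1c(F)c(F)c([C:5]2=[CH:6][N:3]=[N:2][CH2:9]2)c(F)c1F`

`[CH2:9]=[N+:2]=[N-:3].N#Cc1cccc([C:5]#[CH:6])c1>>N#Cc1cccc([C:5]2=[CH:6][N:3]=[N:2][CH2:9]2)c1`

One class holds both reactions shown: taken from left to right as drawn, either one is a 1,3-dipolar cycloaddition of a diazo compound to an alkyne.

One change separates the two reactions: the group on C5. The pentafluorophenyl member carries a pentafluorophenyl ring there, the 3-cyanophenyl member a 3-cyanophenyl ring.

Left-hand side of each: two molecules. One is the diazo compound, a chain of C9, N2 and N3 with a formal plus charge on N2 and a formal minus charge on N3. The other is a terminal alkyne, C5 triple-bonded to C6, with the changed group on C5 and a hydrogen on C6.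

Right-hand side of each: one molecule, holding a ring of five atoms that runs C5, C6, N3, N2, C9 and back to C5. Two bonds are new there: C9-C5 and N3-C6. C9-N2 drops to a single bond, and C5-C6 drops to a double bond. No pair of atoms loses its link altogether, and the formal charges on N2 and N3 are gone.

Where the changed group sits: on the left-hand side it is bonded directly to the alkyne carbon C5, and on the right-hand side to C5 as a member of the new ring. On both sides, then, it stands on an atom whose bonds change. In the pentafluorophenyl member, fluorine occupies all five remaining carbons of that group's ring. In the 3-cyanophenyl member, the cyano group stands two ring positions round from the carbon bonded to C5, away from the atoms whose bonds change.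

The level B3LYP-D3(BJ)/def2-SVP and electronic energy are common to the four reaction energies; the four numbers rest on the structures optimised in the gas phase; lower means more negative or less positive, and a lower member is named only where the two differ by more than 1.0 kcal/mol; right-hand side less left-hand side, taken between the separate, relaxed molecules of the two sides: that is either member's reaction energy.

The pentafluorophenyl member's reaction energy in the gas phase amounts to -56.8 kcal/mol, the 3-cyanophenyl member's to -54.7 kcal/mol; the pentafluorophenyl member's reaction energy is the lower of the two, by 2.1 kcal/mol.

The pentafluorophenyl member has a reaction energy of -58.4 kcal/mol in a conductor-like polarizable continuum model of acetonitrile, the 3-cyanophenyl member one of -57.6 kcal/mol; with a difference of 0.8 kcal/mol no lower member is named.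

On paper, the 3-cyanophenyl member's reaction forwards and the pentafluorophenyl member's backwards add up to an exchange, whose energy is the 3-cyanophenyl member's reaction energy less the pentafluorophenyl member's.

The step from the gas phase to the conductor-like model of acetonitrile changes the reaction energy of the pentafluorophenyl member by -1.6 kcal/mol and that of the 3-cyanophenyl member by -2.9 kcal/mol; that takes the difference from +2.1 kcal/mol to +0.8 kcal/mol: a change of 1.3 kcal/mol.

In this class, where 329 pairs of 315 reactions are counted, the median shift of a reaction energy is 1.0 kcal/mol in size, the median change of a difference 0.6 kcal/mol; eight in ten differences change by 1.6 kcal/mol or less; of 261 pairs with a lower member in the gas phase, that member is still the lower in the conductor-like model of acetonitrile in 227, the other one in none, and the call is too close in 34; this pair was itself counted.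

If the pair is a new one of this class, the difference in the gas phase serves as the estimate in the conductor-like model of acetonitrile, to within 1.6 kcal/mol eight times out of ten; in 227 of the 261 ranked pairs the lower member stays the same; the 0.6 kcal/mol of a difference compares with 1.0 kcal/mol for a reaction energy on its own: larger, though not double; the counts compare one setting with the other and give no verdict on the continuum model.

This pair's own difference changes by 1.3 kcal/mol between the two settings, within the rule's 1.6 kcal/mol; the pentafluorophenyl member lies lower in the gas phase, while in the conductor-like model of acetonitrile no lower member can be named.

How often such an estimate holds was counted on some computed cases of the class; for further cases it may hold less often.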